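`C/[N:5]=[C:2](C)/[C:4](C)=[CH:3]/O`

Four atoms, N5, C2, C4 and C3, make up the ring in which the bonds change at the saddle point of this step: `C/[N:5]=[C:2](C)/[C:4](C)=[CH:3]/O>>C[N:5]1[C:2](C)=[C:4](C)[C@H:3]1O`. In this step a carbon-nitrogen bond forms, a carbon-carbon single bond becomes a double bond, a carbon-carbon double bond becomes a single bond and a carbon-nitrogen double bond becomes a single bond; the steps of its class, steps that start from one molecule, taken from a public data set and computed anew, all share this pattern of bonds between the same elements. The class takes in which changing bonds share an atom and leaves out all else in a structure; in size the members go up to 9 non-hydrogen atoms.

The starting molecule is an open chain with two double bonds joined through one single bond: N5 is double-bonded to C2, C2 is single-bonded to C4, and C4 is double-bonded to C3. N5 carries a methyl group, and its only other bond goes to C2. C2 and C4 each carry a methyl group as well. C3, at the end of the chain, carries one hydrogen and a hydroxyl group. The two ends of this chain are N5 and C3, and these are the atoms that join. C3-N5 forms, C4-C3 drops to a single bond, C2-N5 drops to a single bond, and C2-C4 rises to a double bond. The product is a four-membered ring of one nitrogen and three carbons. In it N5 has three single bonds, one of them to its methyl group, and C3, with its hydrogen and hydroxyl group, is a stereocentre as drawn.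

B3LYP-D3(BJ)/def2-SVP, gas phase, for energies, geometries and harmonic frequencies alike; in this class one molecule passes through the saddle point, and both barriers count from the minimum at the reactant end of the path. Zero-point energy is what a molecule's vibrations keep at absolute zero; a barrier takes in its change from starting point to saddle point. In electronic energy the barrier is 34.4 kcal/mol, with zero-point energy 33.5 kcal/mol: this step's correction comes to -0.9 kcal/mol. 212 steps counted for the class: a median correction of -1.3 kcal/mol, four in five between -2.0 kcal/mol and -0.8 kcal/mol; this step's correction lies inside that range. An estimate for a further step of the class: its electronic barrier with 1.3 kcal/mol taken off, give or take 0.7 kcal/mol; at least four counted steps in five bear that out. Here: 33.1 kcal/mol with the median correction, 33.5 kcal/mol by the calculation: 0.4 kcal/mol apart, inside the margin.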